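What separates the barrier of this ring closure in two kinds of calculation, where does the step stand among its like, and what is to be allowed for on a next step of that kind?

In `C[C:5](C/[CH:8]=[CH:6]\N)=[C:9]=O>>C[C:5]12C[CH:8]1[CH:6](N)[C:9]2=O`, a methyl group and a methylene group sit on C5, the substituted end of a ketene whose central carbon, C9, bears the oxygen; an amino group sits on C6, and C8, at the other end of that carbon-carbon double bond, is tied to the same methylene group. Sorted by what happens to the bonds, this step stands with steps that start from one molecule, from a public data set, recomputed alike, in which likewise two carbon-carbon bonds form and two carbon-carbon double bonds become single bonds. For the class it counts which bonds change and which of them share an atom, nothing else in the molecule; no member has more than 9 non-hydrogen atoms.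

The reactant is one open chain, an enamine and a ketene linked through a single methylene carbon. C5-C8 forms, and C6-C9 forms. C5-C9 drops to a single bond, and C6-C8 drops to a single bond. At the saddle point the reacting atoms form a ring of four atoms. The product is a bicyclic ketone with a new four-membered ring of C5, C8, C6 and C9, fused along the new C5-C8 bond to a new three-membered ring that holds the methylene carbon. C5 now bears the methyl group, C6 the amino group and a hydrogen, C8 a hydrogen, and C9, lying between C5 and C6, the ketone oxygen.

Electronic energies in the gas phase, barriers from the minimum at the reactant end of the path; both levels on geometries from B3LYP-D3(BJ)/def2-SVP. -1.3 kcal/mol: by so much this step's barrier moves from M06-2X/def2-TZVP, 37.4 kcal/mol, to ωB97M-V/def2-TZVP, 36.1 kcal/mol. Among the 53 steps of its class computed alike the median move is -0.8 kcal/mol; between -2.1 kcal/mol and +1.3 kcal/mol lie eight of ten: this step lies inside that span. The class's median move, -0.8 kcal/mol, is smaller than the allowance: on a next step of this class computed alike it is the allowance that counts: 2.1 kcal/mol around the barrier at M06-2X/def2-TZVP with the median added, as in eight of ten or more of these steps. If nothing is added, this step's barrier at M06-2X/def2-TZVP is 1.3 kcal/mol off the one at ωB97M-V/def2-TZVP; once the median is added the distance is 0.5 kcal/mol (the sum: 36.6 kcal/mol): within the allowance. This step belongs to the 53 steps counted.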